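Which bonds have to be made and which broken in `CC[C:4](C)=[N+:5]=[N-:2].Cl[C:6]#[CH:3]>>CC[C@:4]1(C)[N:5]=[N:2][CH:3]=[C:6]1Cl`? Made: C4-C6 and N2-C3; broken: none, as drawn.

The step drawn here, read from left to right, is a 1,3-dipolar cycloaddition of a diazo compound to an alkyne.

What are the two molecules? In the diazo compound, C4 carries a methyl group and an ethyl group and is doubly bonded to N5, which bears the formal positive charge; the terminal N2 bears the formal negative charge. The alkyne is chloroacetylene: C6 carries the chlorine, C3 the hydrogen, and a triple bond joins them. What happens to the multiple bonds? C4-N5 drops to a single bond, and C6-C3 drops to a double bond. Both formal charges are gone in the product, a five-membered ring of C4, N5, N2, C3 and C6. You find C4 there as a stereocentre with four different substituents, drawn in one configuration.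

A solvent model enters by single points alone, on the geometries optimised in the gas phase; a barrier is counted from the separated molecules; the barriers told here are electronic energies, all at B3LYP-D3(BJ)/def2-SVP. For this step a barrier of 5.7 kcal/mol in the gas phase stands beside one of 6.3 kcal/mol in a conductor-like polarizable continuum model of toluene, and the shift is +0.6 kcal/mol. Across the 739 steps counted in this class, the median shift of the barrier is +1.0 kcal/mol; eight of ten lie between +0.1 kcal/mol and +1.7 kcal/mol; this step, itself counted, lies within that span. Should a further step of the class come up, the class's rule gives that step's barrier in the conductor-like model of toluene as the one in the gas phase plus 1.0 kcal/mol, plus or minus 0.9 kcal/mol (so far does the span reach from its median); the margin is as wide as the shift scatters in the class and says nothing of a model's accuracy; more than half of the median shift is margin here (0.9 kcal/mol of 1.0 kcal/mol): the direction carries to a further step, the size much less so. This step's barrier by the rule is 5.7 kcal/mol plus 1.0 kcal/mol, which is 6.7 kcal/mol, and the calculation in the conductor-like model of toluene has 6.3 kcal/mol, and that leaves 0.4 kcal/mol, inside the margin; the barrier in the gas phase, left as it is, lies 0.6 kcal/mol from the value computed in the conductor-like model of toluene.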